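In `CC[CH2:6][NH:7][C:1](N)=O>>[H]/[N:7]=[CH:6]\CC.N[CH:1]=O`, C1-H6 forms, C6-H6 breaks and N7-C1 breaks. In this step a carbon-hydrogen bond forms, a carbon-hydrogen bond breaks, a carbon-nitrogen bond breaks and a carbon-nitrogen single bond becomes a double bond; the steps of its class, steps that start from one molecule, taken from two public data sets and computed anew, all share this pattern of bonds between the same elements. The class takes in which changing bonds share an atom and leaves out all else in a structure; in size the members go up to 10 non-hydrogen atoms.

What is the starting molecule? `CC[CH2:6][NH:7][C:1](N)=O` is a urea with a propyl group on one nitrogen. C1 is the carbonyl carbon: it bears the oxygen, an amino group and N7. N7 bears one hydrogen and links C1 to C6. C6 is the methylene end of the propyl chain, and it bears H6, a second hydrogen and an ethyl group.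

Where does H6 go? C6-H6 breaks and C1-H6 forms, which moves H6 from the propyl chain to the carbonyl carbon. N7-C1 breaks in the same step, and the one molecule comes apart into two.

Which atoms make up the ring at the saddle point? C1, H6, C6 and N7 are the reacting atoms, and at the saddle point they form a ring of four atoms.

What is new in the products? `[H]/[N:7]=[CH:6]\CC` is an imine: C6-N7 rises to a double bond, N7 bears one hydrogen and C6 bears one hydrogen and the ethyl group. `N[CH:1]=O` is formamide, in which C1 bears the former H6 in the place of N7.

The two barriers are taken from the minimum at the reactant end of the path; one level serves throughout, B3LYP-D3(BJ)/def2-SVP, for geometries and harmonic frequencies too; free energies are for an ideal gas at 1 atm, 298.15 K; in this class one molecule passes through the saddle point. To reach a free energy of activation the electronic barrier is corrected for zero-point energy, for thermal enthalpy and, through minus the temperature times its change, for entropy. This step's barrier: 95.6 kcal/mol in electronic energy, 92.8 kcal/mol in free energy; the correction is -2.8 kcal/mol. 83 steps counted for the class: a median correction of -3.5 kcal/mol, four in five between -5.1 kcal/mol and -2.4 kcal/mol; this step's correction lies inside that range. For a further step of the class: its electronic barrier less 3.5 kcal/mol, margin 1.6 kcal/mol: enough in at least four of five counted steps. Applied here the rule yields 92.1 kcal/mol, the calculation 92.8 kcal/mol; that leaves 0.7 kcal/mol, which is inside the margin.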